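At the transition state of this step, which oxygen holds the proton: the alcohol's or the acetate's?

The reaction as drawn is `c12oc([C@@H]([OH:7])C)cc2cc2-c3c(c(OC)c(OC)cc3CC[C@@H](c2c1)O)OC.c1cc(N(C)C)cc[n+:8]1[C:1](C)=O.O=C([O-:6])C>>[O:7]([C@@H](C)c1oc2cc3c(cc2c1)-c1c(cc(OC)c(OC)c1OC)CC[C@@H]3O)[C:1](C)=O.[OH:6]C(=O)C.c1[n:8]ccc(c1)N(C)C`.

The step is an acyl transfer from an acyl pyridinium ion to an alcohol, with a carboxylate taking the proton.

What do the structures show? O7 is a hydroxyl oxygen carrying H7, on a carbon that bears a methyl group and joins the oxygen-containing five-membered ring. The substrate has a second hydroxyl group on its seven-membered carbocycle, and the product shows that group unchanged. C1 is the acetyl carbon: it bears a methyl group and a carbonyl oxygen, and it is bonded to N8, the pyridinium nitrogen with the formal positive charge. A dimethylamino group stands on the ring carbon opposite N8. O6 is the acetate oxygen with the formal negative charge.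

O7-C1 forms and H7-O6 forms. C1-N8 breaks and O7-H7 breaks. Two atoms now need watching, H7 and C1. What are their contacts in each picture?

In the reactant, the calculation gives a C1-N8 length of 1.46 Å at the reactant end and O7-H7 measuring 0.99 Å in the path's first minimum.

How far is H7 from each oxygen at the saddle point? The optimised structure shows O7-H7 measuring 1.20 Å at the saddle point and H7-O6 measuring 1.22 Å at the transition state.

And C1, between O7 and N8? Its contacts there are O7-C1 measuring 1.98 Å in the transition structure and C1-N8 measuring 1.53 Å in the transition state.

In the product, the computed structure has O7-C1 of length 1.37 Å at the path's product end and H7-O6 measuring 0.98 Å at the end of the path.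

Distances alone leave open how much bonding each contact carries, and here bond orders are Wiberg values, taken from GFN2-xTB.

What does H7 share with its two oxygens? The saddle point carries a bond order of 0.41 for O7-H7 in the transition state and a bond order of 0.42 for H7-O6.

What does C1 share with O7 and N8? The same structure has a bond order of 0.31 for O7-C1 and a bond order of 0.82 for C1-N8.

That leaves the energy, and for it gas-phase electronic energy is meant, counted from the minimum at the start of the path; in that minimum the molecules lie together as a single complex.

Energies and coordinates were computed with OrbMol v2, which is a neural network potential. The potential imitates ωB97M-V with def2-TZVPD. A small network trained on like steps at the potential's target DFT level corrected each electronic energy.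

How high is the barrier? The computation finds a 13.4 kcal/mol barrier. The barrier is counted from a single conformer and arrangement of the partners, and a lower one may exist.

And where does the step finish? The products come out with a -9.8 kcal/mol reaction energy between the minima at either end, the products staying together as one complex. Zero-point energy is missing from the electronic energies, while a hydrogen moves in this step. At the end of this path the pyridine has left the carbon; a shallow tetrahedral adduct on the way is not ruled out at the reference level.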